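Let us begin with what you can read straight off the drawing. The starting structure is `C[c:7]1[cH:6][c:3](N)[nH][c:5]1C`, a five-membered ring with one nitrogen in it. C3 bears an amino group. C5 bears a methyl group, and C7 bears the other methyl group. C6 lies between C3 and C7 and carries only a hydrogen. The ring nitrogen joins C3 to C5 and carries a hydrogen too.

What has to happen? Across the ring, C3-C5 forms. C3, C5 and the ring nitrogen then make a ring of three atoms, while C3, C5, C7 and C6 make a ring of four. The amino group on C3 and the methyl group on C5 end up on the two carbons that both small rings share. In the transition state of either path the forming bond closes a ring of three atoms through the ring nitrogen, while the reacting atoms C3, C5, C7 and C6 form the ring of four.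

Is there a fork? Write out both reactions. Path 2 is `C[c:7]1[cH:6][c:3](N)[nH][c:5]1C>>C[C:7]1=[CH:6][C@@:3]2(N)N[C@@:5]12C`. Path 1 is `C[c:7]1[cH:6][c:3](N)[nH][c:5]1C>>C[C:7]1=[CH:6][C:3]2(N)N[C:5]12C`. You see the same changing bonds in both. Path 2 writes out the configuration at C3 and C5, and path 1 leaves it open. Even so, the two paths are one and the same reaction, and that reaction gives both enantiomers. Any gap between the paths' numbers comes only from the shapes of the structures computed, not from the hand or stereo mark drawn.

What would you expect from the drawings alone? The forecaster reasoned that two such small rings could only be joined cis. It reasoned that the written configuration of path 2 would be the only arrangement open to the product of path 1 as well. The forecaster argued that the descriptors would simply pick one of two mirror images, and that these should be equal in energy. The two paths should then run through the same transition structure or mirror copies of it. The forecaster thought that only the orientation of the amino hydrogens or of the methyl groups could leave a residual difference. It therefore expected two barriers that could not be told apart.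

Now follow the new bond. One word on terms: by bond order is meant the Wiberg bond order in the IAO basis, at B3LYP-D3(BJ)/def2-SVP. How far has the closure come at the saddle point? The calculation finds that C3-C5 stands at 38% of its change in bond order at the transition state of path 2, and likewise that C3-C5 stands at 38% of its change in bond order at the transition state of path 1. As for the position along the path, the transition state is early in both paths.

Now you need energies, and a convention for them: unless something else is named, an energy here is an electronic energy at ωB97M-V/def2-TZVP on geometries from B3LYP-D3(BJ)/def2-SVP in the gas phase, and a barrier is counted from the minimum at the reactant end of the path. How high is the climb on each path? On the forecast, the calculation says that the blind forecast that the two barriers would come out about the same holds: the barrier in electronic energy above the minimum at the reactant end of the path at ωB97M-V/def2-TZVP//B3LYP-D3(BJ)/def2-SVP in the gas phase on path 1, 91.4 kcal/mol, and that on path 2, 91.4 kcal/mol, are about the same. For the gap itself, the calculation gives that the barrier in electronic energy above the minimum at the reactant end of the path at ωB97M-V/def2-TZVP//B3LYP-D3(BJ)/def2-SVP in the gas phase of path 2 and that of path 1 lie 0.0 kcal/mol apart, which counts as about the same.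

What about the geometry's own level? There the calculation gives a barrier on path 2 of 93.5 kcal/mol in electronic energy above the minimum at the reactant end of the path at B3LYP-D3(BJ)/def2-SVP in the gas phase. Beside it stands a barrier on path 1 of 93.5 kcal/mol in electronic energy above the minimum at the reactant end of the path at B3LYP-D3(BJ)/def2-SVP in the gas phase.

And the far end of the path? According to the calculation, the reaction energy in electronic energy between the minima at the two ends of the path at ωB97M-V/def2-TZVP//B3LYP-D3(BJ)/def2-SVP in the gas phase on path 1, 70.9 kcal/mol, and that on path 2, 70.9 kcal/mol, are about the same.

A caution before the verdict: only one in two of the levels tried names the same winner, and the verdict that comes next refers to ωB97M-V/def2-TZVP. By the calculation, path 2 and path 1 lie too close to name a winner, and since they are the same reaction, there is no choice between products to be made.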